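`CS(=O)(=O)[C:4]([CH:3]=[CH2:8])=[CH2:6].FC[CH:2]=[O:9]`

A sulfonyl group sits on C4 of the diene `C=CC(=C)S(C)(=O)=O`, and a methylene group sits next to the carbonyl carbon C2 of each aldehyde; the fluoro member, `CS(=O)(=O)[C:4]([CH:3]=[CH2:8])=[CH2:6].FC[CH:2]=[O:9]>>CS(=O)(=O)[C:4]1=[CH:3][CH2:8][C@@H:2](CF)[O:9][CH2:6]1`, shows the labels used for all four. C4 is joined directly to C6 and through C3 to C8, and the two ends of the diene close onto the carbonyl group. Two bonds form, C8-C2 and C6-O9, and in all four members the reacting atoms make a ring of six atoms at the transition state. In the drawn product C3-C4 rises to a double bond, and C8-C3, C4-C6 and C2-O9 each drop to a single bond.

What differs from member to member is the group on the methylene next to C2. Two of the aldehydes carry fluorine and two carry a furan ring. In the fluoro member, `O=CCF`, the methylene bears a fluorine itself. In the difluoromethyl member, `O=CCC(F)F`, it bears a carbon with two fluorines. In the 3-furyl member, `O=CCc1ccoc1`, the methylene is joined to a ring carbon that is separated from the ring oxygen by one atom, and in the 2-furyl member, `O=CCc1ccco1`, to the ring carbon bonded to that oxygen.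

The forecaster reasoned that anything making C2 more electrophilic should lower the barrier. A fluorine directly on the methylene was expected to exert the strongest such pull. The forecaster reasoned that two fluorines beyond the methylene would pull on C2 less than one fluorine on it, and it expected that the difluoromethyl member would come second. The forecaster thought that the two furyl rings would give little such activation, and it expected that both furyl members would have the highest barriers. The forecaster judged that the ring oxygen next to the attachment point would give the 2-furyl member a small advantage over the 3-furyl member.

The height of each barrier is the next question. Unless something else is named, barriers are counted from the separated molecules and given in electronic energy, in the gas phase, at ωB97M-V/def2-TZVP//B3LYP-D3(BJ)/def2-SVP. Each member's transition state is the exo one; the endo paths are not compared here. The blind forecast that the barriers would rise in the order the fluoro member, the difluoromethyl member, the 2-furyl member and the 3-furyl member stays open: the calculation does not settle it: in rising order of the barrier in electronic energy above the separated molecules at ωB97M-V/def2-TZVP//B3LYP-D3(BJ)/def2-SVP in the gas phase: the 2-furyl member, 20.3 kcal/mol, and the fluoro member, 20.5 kcal/mol, and the 3-furyl member, 21.0 kcal/mol, and the difluoromethyl member, 21.2 kcal/mol, about the same. The computed spread is a range of 0.9 kcal/mol between the lowest and the highest value of the barrier in electronic energy above the separated molecules at ωB97M-V/def2-TZVP//B3LYP-D3(BJ)/def2-SVP in the gas phase in the series. Beside it stands a range of 1.7 kcal/mol between the lowest and the highest value of the barrier in electronic energy above the separated molecules at B3LYP-D3(BJ)/def2-SVP in the gas phase in the series.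

What of the energy released on closing the ring? In rising order of the reaction energy in electronic energy between the separate, relaxed molecules of the two sides at ωB97M-V/def2-TZVP//B3LYP-D3(BJ)/def2-SVP in the gas phase: the difluoromethyl member, -32.8 kcal/mol, and the fluoro member, -32.7 kcal/mol, and the 2-furyl member, -32.4 kcal/mol, about the same; the 3-furyl member, -30.6 kcal/mol.

How far have the new bonds come at the saddle point? The bond orders are of Wiberg's kind, in the IAO basis and the charges are IAO charges, at B3LYP-D3(BJ)/def2-SVP. The transition state is central in all four members. C8-C2 has covered 43% of the way to its product bond order at the transition state of the fluoro member, and C6-O9 has covered 38% of the way to its product bond order. Turning to the difluoromethyl aldehyde, C8-C2 has covered 45% of the way to its product bond order at the transition state of the difluoromethyl member, and C6-O9 has covered 39% of the way to its product bond order. The furan rings come next: C8-C2 has covered 45% of the way to its product bond order at the transition state of the 3-furyl member, and C6-O9 has covered 40% of the way to its product bond order. With the ring joined at its other position, C8-C2 has covered 44% of the way to its product bond order at the transition state of the 2-furyl member, and C6-O9 has covered 41% of the way to its product bond order. At the transition state of the 2-furyl member, C8-C2 and C6-O9 are about equally far along.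

The last quantity to read across the members is the charge on the carbonyl carbon. The optimised saddle points have C2 with a charge of 0.15 e at the transition state of the fluoro member and C2 with a charge of 0.16 e at the transition state of the difluoromethyl member. The two furyl aldehydes give C2 with a charge of 0.17 e at the transition state of the 3-furyl member and C2 with a charge of 0.16 e at the transition state of the 2-furyl member.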